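What is actually on the table? `C1(C(=C(NC(=C1C(=O)OCC)C)C)C(=O)OCC)c1[c:8]([Cl:1])nc2c(c1)cccc2C.c1[c:6]([O-:5])cccc1>>O(CC)C(=O)C1=C(NC(C)=C(C(=O)OCC)C1c1cc2c(n[c:8]1[O:5][c:6]1ccccc1)c(ccc2)C)C.[Cl-:1]`

The forecaster thought first of the ring nitrogen beside C8 and expected it to take up negative charge as O5 added. The step is an attack of an anionic nucleophile on a halogen-bearing aromatic carbon. Read off the drawing, C8-O5 forms and C8-Cl1 breaks, while O5 carries the negative charge on the phenoxide side. What has to be known, then? How high the barrier stands, and how long those two bonds are at the saddle point.

Was one nitrogen enough? The forecaster judged this a single activation, with no nitro group or similar acceptor on the ring. It thought of the phenoxide as a soft and weak oxygen nucleophile. The forecaster reasoned that the phenoxide would bind strongly in the gas phase to the hydrogen on the ring amine. It expected this anchoring to be partly given up for the attack on C8, and it expected the barrier to be raised by that loss. From all this the forecaster guessed a value for the barrier. For the bonds it expected C8-O5 to be fairly advanced yet clearly longer than a normal single bond. It expected C8-Cl1 to be stretched moderately, and it reasoned that a weak nucleophile would need considerable bond formation before chloride departed.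

The source of coordinates and energies is OrbMol v2 (a neural network potential). Gas-phase electronic energy is meant, counted from the complex of both partners. Which way does the energy lie between the two sides? This step has a -44.8 kcal/mol reaction energy between the path's two minima, the products staying together as one complex. And how high is the barrier? The calculation returns a barrier that comes to 13.1 kcal/mol, and the blind forecast of 20.0 kcal/mol for the barrier came out 6.9 kcal/mol too high. A single arrangement and conformer of the partners was followed, and a lower one may exist.

GFN2-xTB yielded the Wiberg bond orders and the charges. What of the forming bond? The optimised structures give C8-O5 at 1.37 Å at the path's end. Beside it stands a bond order of 0.48 for C8-O5 at the saddle. The geometry has a C8-O5 separation of 1.78 Å at the saddle, and the guess of 1.85 Å for C8-O5 came out 0.07 Å too long.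

What of the breaking bond? The computed structures show C8-Cl1 of length 1.75 Å at the path's reactant end. Next comes a bond order of 0.85 for C8-Cl1 at the saddle. The remaining length is C8-Cl1 at 1.82 Å at the transition state, and the guess of 2.15 Å for C8-Cl1 turned out 0.33 Å too long. The potential aims to copy ωB97M-V in def2-TZVPD. To match DFT on similar steps, the energy of the saddle point was lowered by three tenths of a kcal/mol.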